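The forecaster thought at once of a neutral imine as a sluggish partner, with no acid to help it. The step as drawn is `Br[C:5]([CH:3]=[CH2:9])=[CH2:2].C/[N:1]=[CH:8]/c1cccc(F)c1>>C[N:1]1[CH2:2][C:5](Br)=[CH:3][CH2:9][C@H:8]1c1cccc(F)c1`. As drawn, from left to right, this step is a hetero-Diels-Alder reaction of a diene with a heterodienophile. Partner A is `[CH2:9]=[CH:3][C:5](=[CH2:2])Br`, which bears C2, C3, C5 and C9, and partner B is `C/[N:1]=[CH:8]/c1cccc(F)c1`, which bears N1 and C8. C2 and C9 are the two end carbons of the diene, bromine sits on C5, and C8 carries the fluorinated benzene ring. The methyl group stays on N1. C9-C8 and C2-N1 form, and the product is a six-membered ring through N1, C2, C5, C3, C9 and C8. C8-N1 drops to a single bond, as do C5-C2 and C9-C3, and C3-C5 rises to a double bond.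

The forecaster judged that bromine on C5 would be a weak, mainly inductive modifier of the diene. It reasoned that the fluoroaryl group would steady a developing charge at C8 a little. The forecaster concluded that the barrier would carry the cost of that sluggish imine, with little relief from either substituent. For the bonds, the forecaster expected the unoccupied orbital of the carbon-nitrogen double bond to lie mainly on carbon. It reasoned that C9 should attack C8 there, so that C9-C8 would be the more advanced bond. The forecaster expected C2-N1 to trail, since nitrogen should be less electrophilic and its lone pair should repel the incoming end of the diene. The forecaster pictured both forming bonds still stretched and the ring only partly closed. It concluded that the transition state would sit roughly midway along the path.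

Now the calculation, beginning with the two partners on their own. For the energies that come next, unless the sentence names something else, read every energy as electronic energy at B3LYP-D3(BJ)/def2-SVP in the gas phase and every barrier as measured from the separated molecules. The calculation places the HOMO of partner A at -6.8 eV at B3LYP-D3(BJ)/def2-SVP and the LUMO of partner A at -1.3 eV at B3LYP-D3(BJ)/def2-SVP. Partner B has the HOMO of partner B at -6.7 eV at B3LYP-D3(BJ)/def2-SVP and the LUMO of partner B at -1.5 eV at B3LYP-D3(BJ)/def2-SVP. Across the two molecules this leaves a gap of 5.2 eV from the HOMO of partner A to the LUMO of partner B at B3LYP-D3(BJ)/def2-SVP and, in the other direction, a gap of 5.4 eV from the HOMO of partner B to the LUMO of partner A at B3LYP-D3(BJ)/def2-SVP. Over the whole step the calculation finds a reaction energy of -31.6 kcal/mol between the separate, relaxed molecules of the two sides, in electronic energy at B3LYP-D3(BJ)/def2-SVP in the gas phase.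

Next, the height of the climb. Other functionals applied to the same structures offer a first view. One of them yields a barrier that comes to 25.4 kcal/mol above the separated molecules, in electronic energy at B3LYP/6-31G(d)//B3LYP-D3(BJ)/def2-SVP in the gas phase. Another yields a barrier that comes to 17.4 kcal/mol above the separated molecules, in electronic energy at M06-2X/6-31G(d)//B3LYP-D3(BJ)/def2-SVP in the gas phase. A third yields a barrier that comes to 17.7 kcal/mol above the separated molecules, in electronic energy at ωB97X-D/def2-SVP//B3LYP-D3(BJ)/def2-SVP in the gas phase. The medium is the other thing to try. Going from the gas phase to a conductor-like polarizable continuum model of acetonitrile at B3LYP-D3(BJ)/def2-SVP, in electronic energy, raises the barrier, counted from the separated molecules, by 1.4 kcal/mol. Going from the gas phase to the SMD (solvation model based on density) continuum model of toluene at B3LYP-D3(BJ)/def2-SVP, in electronic energy, moves the barrier, counted from the separated molecules, by 0.4 kcal/mol: the two values count as about the same. Split into its parts, the 18.2 kcal/mol of electronic energy to distort partner A, the 5.3 kcal/mol of electronic energy to distort partner B and the electronic interaction energy of -9.3 kcal/mol between them add up to the barrier of 14.2 kcal/mol in electronic energy above the separated molecules at B3LYP-D3(BJ)/def2-SVP in the gas phase. The blind forecast of 27.0 kcal/mol for the barrier in electronic energy above the separated molecules at B3LYP-D3(BJ)/def2-SVP in the gas phase turned out 12.8 kcal/mol too high.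

The saddle point comes next, beginning with the bond from C9 to C8. The path ends with C9-C8 measuring 1.54 Å at the product end of the path. At the transition state the optimised structure has C9-C8 measuring 2.76 Å at the transition state. The forecast of 2.15 Å for C9-C8 turned out 0.61 Å too short. The other new bond joins N1 to C2. The same path closes on C2-N1 measuring 1.46 Å at the product end of the path. The optimised transition state has C2-N1 measuring 1.84 Å at the transition state. The forecast of 2.45 Å for C2-N1 turned out 0.61 Å too long.

By bond order is meant the Wiberg bond order in the IAO basis, by charge the IAO charge. How far has each bond come at this point? Among the bonds of the diene, the transition state shows a bond order of 1.29 for C3-C5 at the transition state, a bond order of 1.66 for C9-C3 and a bond order of 1.35 for C5-C2. For partner B the transition state shows a bond order of 1.54 for C8-N1. The two forming bonds stand at a bond order of 0.16 for C9-C8 and a bond order of 0.55 for C2-N1. C9-C8 stands at 17% of its change in bond order, and C2-N1 stands at 55% of its change in bond order. The blind forecast that C9-C8 would be the more advanced bond does not hold: C2-N1 leads. On average the two forming bonds stand at 36% of their change in bond order. The blind forecast that the transition state would be central does not hold: the saddle point is early.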